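Which bonds have to be made and which have to be broken can be read, by their atom labels, from `[CH:5]#[N+:8][CH2-:1].COC[CH:3]=[CH2:9]>>COC[C@@H:3]1[CH2:1][N:8]=[CH:5][CH2:9]1`. The step drawn here, read from left to right, is a 1,3-dipolar cycloaddition of a nitrile ylide to an alkene.

The bonds to make are C5-C9 and C1-C3, two new carbon-carbon bonds, and no bond has to break outright. The nitrile ylide `[CH:5]#[N+:8][CH2-:1]` is a chain of three heavy atoms: C5, N8 and C1. C5 is a carbon with one hydrogen, joined to N8 by a triple bond. N8 carries the formal positive charge and no hydrogen. C1 is a methylene end with the formal negative charge, joined to N8 by a single bond. Neither end of this chain bears a substituent beyond its hydrogens.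

The alkene `COC[CH:3]=[CH2:9]` has its double bond between C3 and C9. C9 is a bare methylene end with two hydrogens. C3 bears one hydrogen and a methoxymethyl group, in which a methylene carbon links C3 to the ether oxygen and that oxygen bears a methyl group. C5 meets the unsubstituted end of the alkene, C9, and C1 meets the substituted end, C3. The alkene bond C9-C3 drops to a single bond.

In `COC[C@@H:3]1[CH2:1][N:8]=[CH:5][CH2:9]1` a five-membered ring is new, made of C3, C1, N8, C5 and C9, with a double bond between N8 and C5 where the ylide had its triple bond. C3 is now a stereocentre as drawn, holding the methoxymethyl group and one hydrogen, and the formal charges are gone.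

Geometries from B3LYP-D3(BJ)/def2-SVP; on them electronic energies in the gas phase, barriers from the separated molecules. From B3LYP/def2-SVP to B3LYP-D3(BJ)/def2-SVP this step's barrier goes from 10.5 kcal/mol to 4.0 kcal/mol: by -6.5 kcal/mol. Of its class 102 steps are computed alike: for them that move has a median of -7.1 kcal/mol, and eight of ten lie between -8.1 kcal/mol and -6.3 kcal/mol: this step lies inside that span. A next step of this class computed alike: its barrier at B3LYP/def2-SVP plus the class's median, give or take 1.0 kcal/mol, is what to expect at B3LYP-D3(BJ)/def2-SVP: it held in eight of ten or more of these steps. On this step itself 10.5 kcal/mol with the median added gives 3.4 kcal/mol, 0.6 kcal/mol from the 4.0 kcal/mol at B3LYP-D3(BJ)/def2-SVP: within that allowance.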